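Look at this reaction with me: `[CH:1]#[N+:8][NH-:9].COC(=O)[CH:4]=[C:6](C)C>>COC(=O)[C@@H:4]1[NH:9][N:8]=[CH:1][C:6]1(C)C`. The step drawn here, read from left to right, is a 1,3-dipolar cycloaddition of a nitrile imine to an alkene.

Which bonds have to be made, and which broken? Two bonds form: C1-C6 and N9-C4. None has to be broken outright, as drawn: C1-N8 drops from a triple to a double bond, and C6-C4 drops from a double to a single bond.

Now, what are you looking at on the left? The nitrile imine is a chain of three heavy atoms. C1 carries one hydrogen and is joined by the triple bond to N8. N8 bears a formal positive charge. N9, bonded to N8, carries one hydrogen and a formal negative charge.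

The alkene is a methyl ester, and its double bond runs between C4 and C6. What sits on those two carbons? C4 carries one hydrogen and the ester group, attached through the carbonyl carbon. C6 carries two methyl groups and no hydrogen.

Which end meets which? C1 joins C6, the carbon with the two methyl groups, and N9 joins C4, the carbon with the ester group.

And the product? New in it is a ring of five atoms, closed through C1-C6 and N9-C4. C4 is a stereocentre, drawn as one configuration, C6 is bonded to four carbons, and the formal charges on N8 and N9 are gone.

Counted from the separated molecules: electronic energies, gas phase, geometries from B3LYP-D3(BJ)/def2-SVP throughout. 12.4 kcal/mol at B3LYP/def2-SVP, 4.9 kcal/mol at B3LYP-D3(BJ)/def2-SVP: this step's barrier moves by -7.5 kcal/mol between the two. In its class, 173 steps computed alike, the same change comes to -6.6 kcal/mol in the median and to between -7.9 kcal/mol and -5.7 kcal/mol in eight of ten: this step lies inside that span. A next step of this class computed alike: its barrier at B3LYP/def2-SVP plus the class's median, give or take 1.3 kcal/mol, is what to expect at B3LYP-D3(BJ)/def2-SVP: it held in eight of ten or more of these steps. For this step too the sum came within the allowance: 5.8 kcal/mol, 0.9 kcal/mol from its barrier at B3LYP-D3(BJ)/def2-SVP.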